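`C#[C:1][CH2:7][OH:9].CN(C)[C:5](O)=[O:6]`

What does the barrier of this step come to at two kinds of calculation on one set of geometries, where does the step stand among its like, and what is to be allowed for on a next step of its class? An ethynyl group and a hydroxyl group sit on the methylene carbon C7 of one reactant, and a dimethylamino group and a hydroxyl group sit on the carbonyl carbon C5 of the other. The reaction as drawn is `C#[C:1][CH2:7][OH:9].CN(C)[C:5](O)=[O:6]>>[O:9]=[CH2:7].C#[C:1][C:5](O)(N(C)C)[OH:6]`. What changes in this step is this: a carbon-carbon bond forms, a hydrogen-oxygen bond forms, a carbon-carbon bond breaks, a hydrogen-oxygen bond breaks, a carbon-oxygen single bond becomes a double bond and a carbon-oxygen double bond becomes a single bond; the class of this step holds steps that start from two molecules, taken from a public data set and computed anew, that share one pattern of such changes with it. For the class it counts which bonds change and which of them share an atom, nothing else in the molecules; no member has more than 10 non-hydrogen atoms. The reactant with C7 is propargyl alcohol: C1 is the inner carbon of the triple bond, its neighbour on the far side is the terminal carbon with the alkyne hydrogen, and H9 is the hydrogen on O9. The reactant with C5 is dimethylcarbamic acid, whose carbonyl oxygen is O6 and whose nitrogen bears two methyl groups. Neither molecule carries a formal charge as drawn. C7-C1 breaks and C1-C5 forms, so the ethynyl group passes from C7 to C5. In the same step O9-H9 breaks and H9-O6 forms, so H9 passes from O9 to O6. C7-O9 rises to a double bond, and C5-O6 drops to a single bond. At the saddle point C1, C5, O6, H9, O9 and C7 form a ring of six atoms. C7 and O9 leave as formaldehyde, and C5 in the other product now bears the ethynyl group along with the dimethylamino group and two hydroxyl groups, one of them O6 with the former H9. Geometries from B3LYP-D3(BJ)/def2-SVP; on them electronic energies in the gas phase, barriers from the separated molecules. At B3LYP-D3(BJ)/def2-SVP this step's barrier is 52.5 kcal/mol, at ωB97M-V/def2-TZVP 59.5 kcal/mol: a move by +7.0 kcal/mol. In its class, 119 steps computed alike, the same change comes to +9.9 kcal/mol in the median and to between +7.4 kcal/mol and +12.7 kcal/mol in eight of ten: this step lies under the lower end of that span. For a next step computed alike expect the barrier at ωB97M-V/def2-TZVP within 2.8 kcal/mol of its barrier at B3LYP-D3(BJ)/def2-SVP plus the class's median: in the class itself that held for eight of ten or more of the steps. This step's own barriers, 52.5 kcal/mol at B3LYP-D3(BJ)/def2-SVP and 59.5 kcal/mol at ωB97M-V/def2-TZVP, differ by 7.0 kcal/mol; with the median added the sum reads 62.4 kcal/mol and misses by 2.9 kcal/mol: outside the allowance. This step is one of the 119 steps counted.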